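`O=[S@:7]1[CH2:8][CH:2]=[CH:4][C@H:3](c2ccc(Br)cc2)[O:5]1`

A para-bromophenyl group sits on C3, which also bears one hydrogen and the ring oxygen O5, while the neighbouring C4 is a vinylic carbon and S7 carries a doubly bonded oxygen besides O5 and the methylene carbon C8: `O=[S@:7]1[CH2:8][CH:2]=[CH:4][C@H:3](c2ccc(Br)cc2)[O:5]1>>O=[S:7]=[O:5].Brc1ccc(/[CH:3]=[CH:4]/[CH:2]=[CH2:8])cc1`. The step drawn here, read from left to right, is a retro-hetero-Diels-Alder loss of sulfur dioxide from a sultine to a diene. The reactant is a six-membered ring whose members run S7, C8, C2, C4, C3, O5 and back to S7. C2 and C4 share the one carbon-carbon double bond of that ring, each with one hydrogen, and C8 is a methylene group between C2 and the sulfur. C3 and C8 stand at the ends of the four-carbon stretch C8, C2, C4, C3, and each is bonded to a ring heteroatom. S7 and C3 are both drawn as stereocentres. The bromine stands para to C3 on the benzene ring, which is drawn unchanged on both sides of the reaction. Two bonds break: C8-S7 breaks, and C3-O5 breaks. The other changes are changes of bond order. O5-S7 rises to a double bond. C8-C2 rises to a double bond, and C4-C3 rises to a double bond. C2-C4 drops to a single bond. At the saddle point the reacting atoms form a ring of six atoms, and the shape is exo. New on the product side are a molecule of sulfur dioxide, in which S7 bears two doubly bonded oxygens, and an open-chain diene, in which C8 is a terminal methylene and C3 holds the para-bromophenyl group on a double bond drawn trans. Counted from the reactant at its lowest located minimum: electronic energies, gas phase, geometries from B3LYP-D3(BJ)/def2-SVP throughout. The barrier of this step: 21.2 kcal/mol at M06-2X/def2-TZVP; 21.1 kcal/mol at ωB97M-V/def2-TZVP; the move, -0.1 kcal/mol. Eight of ten of the 82 steps of its class computed alike show a move between -0.9 kcal/mol and +0.4 kcal/mol, with a median of -0.1 kcal/mol: this step lies inside that span. A small median move, -0.1 kcal/mol: what counts on a next step of this class computed alike is the allowance, 0.8 kcal/mol around the barrier at M06-2X/def2-TZVP with the median added: it held in eight of ten or more of these steps. On this step itself 21.2 kcal/mol with the median added gives 21.1 kcal/mol, 0.0 kcal/mol from the 21.1 kcal/mol at ωB97M-V/def2-TZVP: within that allowance; taken as it is, the barrier at M06-2X/def2-TZVP misses that at ωB97M-V/def2-TZVP by 0.1 kcal/mol; this step is one of the 82 steps counted.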